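Which bonds change between the labelled atoms in the step `C[B:6](C)[CH2:9][C:1](c1ccncc1)=[O:5]>>C[B:6](C)[O:5][C:1](c1ccncc1)=[CH2:9]`, and what barrier does the calculation give for it?

Boron B6 carries two methyl groups and is bonded to the methylene carbon C9. C9 stands next to the carbonyl carbon C1, which bears the carbonyl oxygen O5 and a pyridine ring. That ring has six atoms, one of them a nitrogen, and the nitrogen lies opposite the ring carbon that carries the side chain. The step drawn here, read from left to right, is a 1,3-shift of boron from carbon to oxygen in an alpha-boryl ketone.

In the reactant `C[B:6](C)[CH2:9][C:1](c1ccncc1)=[O:5]` the four reacting atoms form an open chain, B6, C9, C1, O5, with a single bond between B6 and C9, a single bond between C9 and C1, and a double bond between C1 and O5. O5 is terminal and bears only C1. B6 has three neighbours: the two methyl carbons and C9. C9 has four: B6, C1 and two hydrogens. C1 has three: O5, C9 and the ring carbon. The molecule is neutral, with no formal charge on any atom.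

B6-O5 forms and B6-C9 breaks. C9-C1 rises to a double bond, and C1-O5 drops to a single bond. The two methyl groups on boron, the two hydrogens on C9 and the pyridine ring keep their bonds through the step. The product `C[B:6](C)[O:5][C:1](c1ccncc1)=[CH2:9]` is an isomer of the reactant: B6 now bears O5 beside its two methyl groups, O5 links B6 to C1, and C9 is a terminal methylene.

Geometries from B3LYP-D3(BJ)/def2-SVP; on them electronic energies in the gas phase, barriers from the reactant at its lowest located minimum. This step's barrier is 9.2 kcal/mol at B3LYP/def2-SVP and 10.1 kcal/mol at B3LYP-D3(BJ)/def2-SVP: it moves by +0.9 kcal/mol. Of its class 64 steps are computed alike: for them that move has a median of +0.9 kcal/mol, and eight of ten lie between +0.1 kcal/mol and +1.4 kcal/mol: this step lies inside that span. A next step of this class computed alike: its barrier at B3LYP/def2-SVP plus the class's median, give or take 0.8 kcal/mol, is what to expect at B3LYP-D3(BJ)/def2-SVP: it held in eight of ten or more of these steps. On this step itself 9.2 kcal/mol with the median added gives 10.1 kcal/mol, 0.0 kcal/mol from the 10.1 kcal/mol at B3LYP-D3(BJ)/def2-SVP: within that allowance; taken as it is, the barrier at B3LYP/def2-SVP misses that at B3LYP-D3(BJ)/def2-SVP by 0.9 kcal/mol; this step is itself among the 64 steps counted.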